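`c1ccc([C:3]#[N+:2][S-:7])cc1.CC(C)C[C:5]#[CH:1]`

I start with what is drawn. A phenyl group sits on C3. C3 is triple-bonded to N2, N2 carries the positive formal charge, and S7 next to it is the negative end. On the alkyne, C1 holds only a hydrogen and C5 holds the isobutyl group. The reaction as drawn is `c1ccc([C:3]#[N+:2][S-:7])cc1.CC(C)C[C:5]#[CH:1]>>CC(C)C[c:5]1[s:7][n:2][c:3](-c2ccccc2)[cH:1]1`. As drawn, from left to right, this step is a 1,3-dipolar cycloaddition of a nitrile sulfide to an alkyne. I commit to the bonds: C3-C1 forms and S7-C5 forms. The product is a five-membered ring with sulfur and nitrogen side by side.

What should this cost? The forecaster reasoned that the dipole was high in energy and weakly bound. Such a dipole should be intrinsically reactive and should meet the alkyne readily. The forecaster judged that two pi bonds and a fragile dipole would be traded for two new bonds and a closed ring. It expected a strong driving force from that trade.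

Now I need a number. Unless something else is named, an energy here is an electronic energy at ωB97M-V/def2-TZVP on geometries from B3LYP-D3(BJ)/def2-SVP in the gas phase and a barrier is counted from the separated molecules. The climb comes out as a barrier of 11.5 kcal/mol at ωB97M-V/def2-TZVP//B3LYP-D3(BJ)/def2-SVP in the gas phase, in electronic energy, above the separated molecules. The blind forecast of 10.0 kcal/mol for the barrier in electronic energy above the separated molecules at ωB97M-V/def2-TZVP//B3LYP-D3(BJ)/def2-SVP in the gas phase turned out 1.5 kcal/mol too low, which counts as a hit.

Next I move the starting point to the complex. From there I read a barrier of 16.7 kcal/mol at ωB97M-V/def2-TZVP//B3LYP-D3(BJ)/def2-SVP in the gas phase, in electronic energy, above the complex of the two partners. I check the same two starting points in the method that made the geometries. Counted from the complex of the two partners the barrier in electronic energy at B3LYP-D3(BJ)/def2-SVP in the gas phase is 6.2 kcal/mol higher than counted from the separated molecules. One caution: in a basis of this size each partner borrows the other's basis functions once the two are close, which lowers the complex and the transition state by a few kcal/mol against the separated molecules (basis-set superposition).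

Next I hold every structure fixed and change only the method. Keeping the structures of the saddle point and of the minima on both sides as B3LYP-D3(BJ)/def2-SVP gave them, the barrier in electronic energy above the separated molecules in the gas phase is 7.4 kcal/mol at B3LYP-D3(BJ)/def2-SVP, 9.8 kcal/mol at B3LYP-D3(BJ)/def2-TZVP, 11.3 kcal/mol at M06-2X/6-31G(d) and 11.5 kcal/mol at ωB97M-V/def2-TZVP. Same functional, new basis: with B3LYP-D3(BJ)/def2-SVP as the reference, B3LYP-D3(BJ)/def2-TZVP//B3LYP-D3(BJ)/def2-SVP gives a barrier, counted from the separated molecules, that is 2.4 kcal/mol higher, in electronic energy in the gas phase. New functional, new basis: with B3LYP-D3(BJ)/def2-SVP as the reference, M06-2X/6-31G(d)//B3LYP-D3(BJ)/def2-SVP gives a barrier, counted from the separated molecules, that is 3.9 kcal/mol higher, in electronic energy in the gas phase.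

Where does the step lead? I follow the path on to the product. The end minima carry a -73.7 kcal/mol reaction energy at B3LYP-D3(BJ)/def2-SVP in the gas phase, in electronic energy, between the minima at the two ends of the path. The same minima show a -80.6 kcal/mol reaction energy at ωB97M-V/def2-TZVP//B3LYP-D3(BJ)/def2-SVP in the gas phase, in electronic energy, between the minima at the two ends of the path. The separate molecules show a -86.0 kcal/mol reaction energy at ωB97M-V/def2-TZVP//B3LYP-D3(BJ)/def2-SVP in the gas phase, in electronic energy, between the separate, relaxed molecules of the two sides. The blind forecast of -78.0 kcal/mol for the reaction energy in electronic energy between the separate, relaxed molecules of the two sides at ωB97M-V/def2-TZVP//B3LYP-D3(BJ)/def2-SVP in the gas phase turned out 8.0 kcal/mol too high.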